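Several barriers can be quoted for one saddle point, so which number is the barrier of this step, `CS/[CH:6]=[CH:1]/[CH:4]=[CH2:8].c1coc([CH:3]=[O:2])n1>>CS[C@@H:6]1[CH:1]=[CH:4][CH2:8][C@H:3](c2ncco2)[O:2]1`?

Let's start with the bonds, because they tell us which saddle point we are talking about. Two bonds have to be made. C8-C3 forms, joining the methylene end of the diene to the aldehyde carbon, and C6-O2 closes the ring at the carbon that carries the methylthio group. No bond breaks outright; the double bonds shift instead. C3-O2 drops to a single bond, C8-C4 drops to a single bond, C1-C6 drops to a single bond, and C4-C1 rises to a double bond. Walk around the product and you meet six ring atoms: O2, C3, C8, C4, C1 and C6. The five-membered ring on C3 stays as it is, a passenger in this step.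

As drawn, from left to right, this step is a hetero-Diels-Alder reaction of a diene with a heterodienophile.

The transition state is endo, and its reacting atoms form a ring of six atoms. Now to your question, which really splits into two. From which starting point is the climb to that saddle point counted? And by which method is its energy worked out? The structure stays the same throughout; only the reference and the method vary.

We need a convention before any energy: unless something else is named, barriers are counted from the separated molecules and given in electronic energy, in the gas phase, at ωB97M-V/def2-TZVP//B3LYP-D3(BJ)/def2-SVP. On that footing the calculation finds a barrier that comes to 17.5 kcal/mol in electronic energy above the separated molecules at ωB97M-V/def2-TZVP//B3LYP-D3(BJ)/def2-SVP in the gas phase.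

Take the starting point next. The path itself begins at a minimum, the complex that the two molecules form, and that minimum is a zero of its own. The same saddle point then carries a barrier that comes to 20.0 kcal/mol in electronic energy above the complex of the two partners at ωB97M-V/def2-TZVP//B3LYP-D3(BJ)/def2-SVP in the gas phase. How far apart do the two zeros lie? Counted from the complex of the two partners the barrier in electronic energy at B3LYP-D3(BJ)/def2-SVP in the gas phase is 5.2 kcal/mol higher than counted from the separated molecules. Keep basis-set superposition in mind: with a double-zeta basis, partners that sit close use each other's basis functions, so the complex and the saddle point both come out a few kcal/mol too low relative to the separated molecules.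

Now for the method. Keep the geometries exactly as they are and change only the way the energy is evaluated. On the geometries optimised at B3LYP-D3(BJ)/def2-SVP, the saddle point's and those of the minima on both sides, the barrier in electronic energy above the separated molecules in the gas phase comes to 12.8 kcal/mol at B3LYP-D3(BJ)/def2-SVP, 16.4 kcal/mol at M06-2X/6-311+G(d,p), 15.7 kcal/mol at ωB97X-D/def2-SVP, 19.7 kcal/mol at ωB97X-D/def2-TZVP and 17.5 kcal/mol at ωB97M-V/def2-TZVP. Each method can also be held against the one that produced the geometries. For the first comparison, in electronic energy in the gas phase, the change from B3LYP-D3(BJ)/def2-SVP to M06-2X/6-311+G(d,p)//B3LYP-D3(BJ)/def2-SVP raises the barrier, counted from the separated molecules, by 3.6 kcal/mol. For the second, in electronic energy in the gas phase, the change from B3LYP-D3(BJ)/def2-SVP to ωB97X-D/def2-SVP//B3LYP-D3(BJ)/def2-SVP raises the barrier, counted from the separated molecules, by 2.9 kcal/mol. For the third, in electronic energy in the gas phase, the change from B3LYP-D3(BJ)/def2-SVP to ωB97X-D/def2-TZVP//B3LYP-D3(BJ)/def2-SVP raises the barrier, counted from the separated molecules, by 6.9 kcal/mol.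

So when you quote a barrier, keep its zero and its method attached to it. Where does the step lead? The path has a -15.5 kcal/mol reaction energy in electronic energy between the minima at the two ends of the path at B3LYP-D3(BJ)/def2-SVP in the gas phase. The step has a -20.1 kcal/mol reaction energy in electronic energy between the minima at the two ends of the path at ωB97M-V/def2-TZVP//B3LYP-D3(BJ)/def2-SVP in the gas phase.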